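`O=[C:5]=[CH:8]F.O=[C:4]=[CH:2]F`

Let us start with what is drawn on the board. Both reactions begin from the fluoroketene `O=C=CF`, with a fluorine on its terminal carbon C8 and the central carbon C5 beside it. The second ketene differs: in the trifluoromethyl member it is `O=[C:4]=[CH:2]C(F)(F)F`, and in the fluoro member it is a second molecule of `O=C=CF`. The one change sits on C2, the terminal carbon of that second ketene, which carries a trifluoromethyl group in one member and a fluorine in the other. C2 is itself a reacting atom. For the trifluoromethyl member we write the step as `O=[C:5]=[CH:8]F.O=[C:4]=[CH:2]C(F)(F)F>>O=[C:5]1[C@@H:8](F)[C:4](=O)[C@@H:2]1C(F)(F)F`. C8-C4 forms. C5-C2 forms. C8-C5 drops to a single bond. C2-C4 drops to a single bond. The product is a four-membered ring carrying two carbonyl groups.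

What would one expect from these structures alone? The forecaster reasoned that the barrier would be set by how well one ketene could donate from its terminal carbon and the other could accept at its central carbon. It reasoned that the trifluoromethyl group should make C4 more electrophilic and C2 a poorer donor. The forecaster expected C8 to attack C4 and the C5-C2 bond to close afterwards. The forecaster thought this matching should stabilise the transition state relative to the symmetric fluoro pairing. The forecaster concluded that the trifluoromethyl member would have the lower barrier. It also guessed a size for the gap between the two members.

Energies are given in electronic energy at ωB97M-V/def2-TZVP//B3LYP-D3(BJ)/def2-SVP in the gas phase, unless something else is named, and a barrier is counted from the separated molecules. The blind forecast that the trifluoromethyl member would have the lower barrier does not hold: the barrier in electronic energy above the separated molecules at ωB97M-V/def2-TZVP//B3LYP-D3(BJ)/def2-SVP in the gas phase for the fluoro member, 8.7 kcal/mol, is lower than that for the trifluoromethyl member, 16.5 kcal/mol. On the size of the gap, the blind forecast of 2.0 kcal/mol for the gap by which the trifluoromethyl member would lie below the other, both barriers taken in electronic energy above the separated molecules at ωB97M-V/def2-TZVP//B3LYP-D3(BJ)/def2-SVP in the gas phase, came out 9.8 kcal/mol too large. From one member to the other, the barrier in electronic energy above the separated molecules at ωB97M-V/def2-TZVP//B3LYP-D3(BJ)/def2-SVP in the gas phase of the trifluoromethyl member lies 7.8 kcal/mol above that of the fluoro member.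

We turn now to the two transition states, side by side. By bond order is meant the Wiberg bond order in the IAO basis, by charge the IAO charge, at B3LYP-D3(BJ)/def2-SVP. The varied group stands on C2. The bond we ask about next is C5-C2, and we keep C8-C4 beside it. At the transition state of the trifluoromethyl member, C5-C2 is less advanced than C8-C4, and at the transition state of the fluoro member, C5-C2 is less advanced than C8-C4. How far have the two forming bonds come in each member? The mean share of their change in bond order that the two forming bonds have made at the transition state of the trifluoromethyl member, 46%, is larger than that at the transition state of the fluoro member, 29%. Where does each saddle point stand on the path? The transition state of the trifluoromethyl member is central, and the transition state of the fluoro member is early. How evenly do the two bonds change? The synchronicity at the transition state of the fluoro member, 0.28, is smaller than that at the transition state of the trifluoromethyl member, 0.36. Where does the step end for each pair of ketenes? The reaction energy in electronic energy between the separate, relaxed molecules of the two sides at ωB97M-V/def2-TZVP//B3LYP-D3(BJ)/def2-SVP in the gas phase for the fluoro member, -42.2 kcal/mol, is lower than that for the trifluoromethyl member, -32.7 kcal/mol.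

We come now to the charges on the four carbons that react. We begin at C2, the carbon that carries the varied group, and look across to C4 in the same ketene. The charge on C2 at the transition state of the trifluoromethyl member, -0.39 e, is more negative than that at the transition state of the fluoro member, -0.04 e, and the charge on C4 at the transition state of the trifluoromethyl member, 0.30 e, is more positive than that at the transition state of the fluoro member, 0.27 e. On the fluoroketene we read C8 and then C5. The charge on C8 at the transition state of the trifluoromethyl member, 0.09 e, is more positive than that at the transition state of the fluoro member, 0.03 e, and the charge on C5 at the transition state of the fluoro member, 0.47 e, is more negative than that at the transition state of the trifluoromethyl member, 0.51 e. Does the charge on C5 at the transition state go along with the barrier here? In this pair the lower barrier in electronic energy above the separated molecules at ωB97M-V/def2-TZVP//B3LYP-D3(BJ)/def2-SVP in the gas phase goes with the less positive charge on C5 at the transition state.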